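Note to self, one step to keep: `CC(=O)[N-:9]/[N+:1](C)=[N:4]/C.COC[CH:3]=[CH2:5]>>COC[C@H:3]1[N:4](C)[N:1](C)[N:9](C(C)=O)[CH2:5]1`. As drawn, from left to right, this step is a 1,3-dipolar cycloaddition of an azimine to an alkene.

Bonds to make: N4-C3 and N9-C5. Bonds to break: none on the drawing. N4-N1 drops to a single bond, and C3-C5 drops to a single bond. The azimine is a chain of three nitrogens. N1 is the middle one, with a formal plus charge and a methyl group. N9 is one end, with a formal minus charge and an acetyl group. N4 is the other end, joined to N1 by the drawn double bond and carrying a methyl group of its own. The alkene is a terminal one: C5 is its methylene end, with two hydrogens, and C3 has one hydrogen and the methoxymethyl group. Three nitrogens in a row and two carbons make up the five-membered ring of the drawn product. There every nitrogen is neutral, with three single bonds. C3 is a stereocentre in the product, drawn as one enantiomer.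

As its zero a barrier has the separated molecules; the structures are the gas-phase ones throughout, and a solvent model is laid on them in single-point calculations; one level serves throughout, B3LYP-D3(BJ)/def2-SVP, and the energies are electronic. For this step the calculation gives a barrier of 3.3 kcal/mol in the gas phase and of 5.9 kcal/mol in a conductor-like polarizable continuum model of toluene, and the shift is +2.6 kcal/mol. With 203 steps of this class counted, the median shift of the barrier is +2.3 kcal/mol; eight of ten lie between +1.0 kcal/mol and +3.5 kcal/mol; this step is one of the counted; it lies within that span. As for a further step of this class, the barrier in the conductor-like model of toluene is estimated as the one in the gas phase plus 2.3 kcal/mol, in most cases within 1.3 kcal/mol, the span's greatest distance from the median; the margin is as wide as the shift scatters in the class and says nothing of a model's accuracy; more than half of the median shift is margin here (1.3 kcal/mol of 2.3 kcal/mol): the direction carries to a further step, the size much less so. This step's barrier by the rule is 3.3 kcal/mol plus 2.3 kcal/mol, which is 5.6 kcal/mol; computed in the conductor-like model of toluene, the barrier is 5.9 kcal/mol, a distance of 0.3 kcal/mol, inside the margin; had nothing been added, 2.6 kcal/mol would lie between the two.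

How often such an estimate holds was counted on some computed cases of the class; for further cases it may hold less often.

With the geometries unchanged, a better level, ωB97M-V/def2-TZVP, gives this step a gas-phase barrier of 11.5 kcal/mol.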